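`CC[C:1]#[N+:9][O-:6].FC(F)(F)Oc1ccc([C:5]#[N:7])cc1`

What does a cyano group on C1 do to this ring closure, set against an ethyl group on the same atom? Let us put both on the board, the ethyl member as `CC[C:1]#[N+:9][O-:6].FC(F)(F)Oc1ccc([C:5]#[N:7])cc1>>CC[c:1]1[n:9][o:6][c:5](-c2ccc(OC(F)(F)F)cc2)[n:7]1` and the cyano member as `N#C[C:1]#[N+:9][O-:6].FC(F)(F)Oc1ccc([C:5]#[N:7])cc1>>N#C[c:1]1[n:9][o:6][c:5](-c2ccc(OC(F)(F)F)cc2)[n:7]1`. The partner is the same in both, `[N:7]#[C:5]c1ccc(OC(F)(F)F)cc1`, and it brings its nitrile carbon C5 and nitrile nitrogen N7 to the reaction. On the other side stands the nitrile oxide, with C1, N9 and O6 in a row. C1-N7 forms, O6-C5 forms, and the product ring has five atoms: C1, N9, O6, C5 and N7. The one group we have changed sits directly on C1, an atom that gains a bond.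

Two things are open for us. How far does this single change move the barrier, and in which direction? And what differs between the two transition states?

We start with the energies. Throughout, energies are given in electronic energy at ωB97M-V/def2-TZVP//B3LYP-D3(BJ)/def2-SVP in the gas phase and a barrier is counted from the separated molecules, unless something else is named. Now we compare the two members at the barrier: from the cyano member to the ethyl member the barrier in electronic energy above the separated molecules at ωB97M-V/def2-TZVP//B3LYP-D3(BJ)/def2-SVP in the gas phase goes down by 3.1 kcal/mol, from 14.9 kcal/mol to 11.8 kcal/mol.

Next we look inside each transition state, where the bond orders are of Wiberg's kind, in the IAO basis and the charges are IAO charges, at B3LYP-D3(BJ)/def2-SVP. Where on the path do the two saddle points stand? In the calculation, the transition state is early in both members. We ask next about the two new bonds, C1-N7 on the atom that carries the group and O6-C5 across the ring. How far has each come, and what charge sits on C5? The two members are about the same in the mean share of their change in bond order that the two forming bonds have made and the charge on C5, all at the transition state.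

Our attention turns to C1, the atom that carries the group. The charge on C1 at the transition state of the cyano member, 0.08 e, is more negative than that at the transition state of the ethyl member, 0.13 e. Its new partner N7 is the next atom we read: the charge on N7 at the transition state of the ethyl member, -0.28 e, is more negative than that at the transition state of the cyano member, -0.22 e. How evenly do the bonds change in each member? The synchronicity at the transition state of the ethyl member, 0.86, is larger than that at the transition state of the cyano member, 0.69. And where does each step end? As computed, the reaction energy in electronic energy between the separate, relaxed molecules of the two sides at ωB97M-V/def2-TZVP//B3LYP-D3(BJ)/def2-SVP in the gas phase for the cyano member, -60.8 kcal/mol, is higher than that for the ethyl member, -61.9 kcal/mol.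

One reacting atom is still on our list, the oxygen that closes onto C5. The charge on O6 at the transition state of the cyano member, -0.33 e, is more positive than that at the transition state of the ethyl member, -0.39 e. Does the charge on O6 go along with the barrier in this pair?

In this pair the lower barrier in electronic energy above the separated molecules at ωB97M-V/def2-TZVP//B3LYP-D3(BJ)/def2-SVP in the gas phase goes with the more negative charge on O6 at the transition state.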